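Problem: for the fragmentation `C=[C:2](N)[N:1](C)[N:3](C)[NH2:5]>>[H]/[N:5]=[N+:3](/C)[N-:1]C.C=[CH:2]N`, how high is the barrier, and what is the reaction energy between the two sides? The convention is this: barriers are counted from the reactant as the data set optimised it on its own; unless something else is named they are given in electronic energy, in the gas phase, at B3LYP-D3/TZVP. The energies are the RGD1 data set's own, at B3LYP-D3/TZVP; the set assigned the saddle point to this reaction with a trained classifier and reports no path followed from it at a DFT level; bond orders and charges are ours, at B3LYP-D3(BJ)/def2-SVP on the data set's geometries.

Solution. Read the structures as drawn. In the reactant `C=[C:2](N)[N:1](C)[N:3](C)[NH2:5]` a chain of three nitrogen atoms, N1, N3 and N5, hangs on the vinylic carbon C2, which also carries an amino group and a terminal methylene group. N1 and N3 each bear a methyl group, and H5 sits on N5. On the product side stand two molecules: `[H]/[N:5]=[N+:3](/C)[N-:1]C`, drawn with a positive formal charge on N3 and a negative one on N1, and `C=[CH:2]N`, in which C2 holds the former H5. So N1-C2 breaks, N5-H5 breaks and C2-H5 forms. In the drawing N3-N5 rises to a double bond. The reacting atoms C2, N1, N3, N5 and H5 form a ring of five atoms at the transition state.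

What would one estimate from the structures alone? The forecaster reasoned that a five-membered ring forces a bent approach of the hydrogen to carbon, and that this should make the transfer harder than in a roomier ring. The forecaster argued that the amino-bearing carbon would accept the hydrogen readily. It reasoned that nitrogen-nitrogen single bonds are weak and should reorganise cheaply, and that the methyl groups would steady the developing positive centre. The forecaster judged that these helps should offset the price of the compact ring. The forecaster also held that a charge-separated product would make the step cost energy. For the hydrogen it expected a position closer to the nitrogen than to the carbon.

How high is the barrier? The calculation gives a 61.3 kcal/mol barrier in electronic energy at B3LYP-D3/TZVP in the gas phase (above the reactant as the data set optimised it on its own). On that estimate, the blind forecast of 38.0 kcal/mol for the barrier in electronic energy at B3LYP-D3/TZVP in the gas phase (above the reactant as the data set optimised it on its own) came out 23.3 kcal/mol too low.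

What does the step cost between the two sides? The calculation gives a reaction energy of 14.7 kcal/mol in electronic energy at B3LYP-D3/TZVP in the gas phase (between the molecules of the two sides, each as the data set optimised it on its own). For the back reaction it gives a 46.6 kcal/mol reverse barrier in electronic energy at B3LYP-D3/TZVP in the gas phase (above the separate products, each as the data set optimised it on its own).

Where is the hydrogen at the saddle point? The calculated geometry shows lengths of 1.36 Å for C2-H5 and 1.97 Å for N1-C2 and 1.35 Å for N5-H5 at the transition state. On the carbon side, the forecast of 1.50 Å for C2-H5 came out 0.14 Å too long, which counts as a hit. On the nitrogen side, the forecast of 1.25 Å for N5-H5 came out 0.10 Å too short, which counts as a hit.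

How far has each bond come? A word on terms: by bond order is meant the Wiberg bond order in the IAO basis, by charge the IAO charge, at B3LYP-D3(BJ)/def2-SVP on the data set's geometries. By that count C2-H5 has made 51% of its change in bond order at the transition state, N1-C2 has made 52% of its change in bond order, and N5-H5 has made 50% of its change in bond order. On the two bonds at carbon: N1-C2 and C2-H5 are about equally far along at the transition state. On the position as a whole: the saddle point is central. The nitrogen chain shows a bond order of 1.23 for N1-N3 at the transition state and a bond order of 1.18 for N3-N5. The charges give N1 with a charge of -0.21 e and N5 with a charge of -0.44 e.

In short: a barrier of 61.3 kcal/mol in electronic energy at B3LYP-D3/TZVP in the gas phase (above the reactant as the data set optimised it on its own); a reaction energy of 14.7 kcal/mol in electronic energy at B3LYP-D3/TZVP in the gas phase (between the molecules of the two sides, each as the data set optimised it on its own).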